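Take the reaction as drawn: `[C@H]1([C@@H](O)[C@@H](O[C@H](CO)[C@H]1O)NC(c1scc([C:7]#[CH:9])c1)=O)O.[N:8](=[N+:6]=[N-:4])C1CCCCC1>>O[C@@H]1[C@@H](CO)O[C@@H](NC(=O)c2cc(-[c:7]3[n:4][n:6][n:8]([cH:9]3)C3CCCCC3)cs2)[C@@H]([C@H]1O)O`. Start with the bonds: C9-N8 has to form, and C7-N4 has to form. What has to break? As drawn, nothing: C9 stays bonded to C7, N8 to N6, and N6 to N4. In the substrate, C7 and C9 share a triple bond. In the cyclohexyl azide, N8, N6 and N4 form a chain joined by double bonds, with a formal plus on N6 and a formal minus on N4. The product carries a new five-membered ring.

As drawn, the step is a cycloaddition of an azide to a terminal alkyne that gives the 1,4-triazole.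

What sits on the reacting atoms? C7 carries the thiophene ring, which in turn bears the amide joined to the sugar ring, and C9 carries only a hydrogen. N8 carries the cyclohexyl ring, and N4 is the terminal nitrogen. So C9-N8 joins the hydrogen-bearing carbon to the cyclohexyl-bearing nitrogen, and C7-N4 joins the thiophene-bearing carbon to the terminal nitrogen. Both energies and geometries stem from a neural network potential named OrbMol v2. The potential aims to copy ωB97M-V/def2-TZVPD. A small network taught on related steps at the potential's target DFT level corrected both geometries and energies.

Now go to the transition state. Which new bond is the shorter there? C9-N8 at the saddle point, 2.09 Å, is shorter than C7-N4, 2.20 Å. What about the bonding itself? GFN2-xTB gave both the charges and the Wiberg bond orders. How much bond is there between the atoms that are joining? The saddle point has a C9-N8 bond order of 0.27 at the saddle point and a C7-N4 bond order of 0.24. And what of the bonds you met in the reactants? There you read a C9-C7 bond order of 2.53 in the transition structure, an N8-N6 bond order of 1.48 and an N6-N4 bond order of 2.09. Which partner gives charge? The cyclohexyl azide has given up electron density at the transition state, and the substrate has taken up electron density at the saddle point.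

What do the new bonds look like in the product? You find C9-N8 of length 1.35 Å at the product end of the path and C7-N4 at 1.36 Å at the end of the path.

Now for the energies. For everything below, energies are gas-phase electronic energy, measured from the isolated molecules. How high is the climb? The calculation finds a 20.8 kcal/mol barrier. And where does the step come out? You get an energy change of -74.0 kcal/mol, between the separated, relaxed molecules of the two sides. One initial conformer lies behind the barrier.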